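Which bonds are made and broken in `O=[C:7]=[CH2:5].COC[C:6]#[CH:8]>>COC[C:6]1=[CH:8][C:7](=O)[CH2:5]1`, and what margin belongs on the computed barrier of a further step of its class?

As drawn, from left to right, this step is a [2+2] cycloaddition of a ketene with an alkyne to a cyclobutenone.

C5-C6 and C7-C8 are the two bonds that form, and no bond breaks. C5-C7, the double bond of the ketene, drops to a single bond. C8-C6, the triple bond of the alkyne, becomes the double bond of the product. The ketene `[CH2:5]=[C:7]=O` brings C5, a methylene carbon, and C7, which also carries a double bond to oxygen. The alkyne `[CH:8]#[C:6]COC` is terminal: C8 bears one hydrogen, and C6 bears the methoxymethyl group. The product `COC[C:6]1=[CH:8][C:7](=O)[CH2:5]1` has a four-membered ring in which the ketone carbon C7 lies opposite C6.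

The barriers told here are electronic energies, all at B3LYP-D3(BJ)/def2-SVP; a barrier is counted from the separated molecules; a solvent model enters by single points alone, on the geometries optimised in the gas phase. For this step a barrier of 22.1 kcal/mol in the gas phase stands beside one of 21.2 kcal/mol in a conductor-like polarizable continuum model of toluene; that makes a shift of -0.9 kcal/mol. Among the steps counted for the class, 102 in all, the median of the shifts is -0.9 kcal/mol, and -1.5 kcal/mol to -0.2 kcal/mol is the span of eight in ten; this step, itself counted, lies within that span. If a further step of this class is in question, the estimate of the barrier in the conductor-like model of toluene is the value in the gas phase less 0.9 kcal/mol, plus or minus 0.7 kcal/mol, the farthest that the span runs from its median; the margin is on the shift alone, not on how true the continuum model is; with 0.7 kcal/mol of margin on 0.9 kcal/mol, eight cases of ten share the sign of the shift, while its size runs from -1.5 kcal/mol to -0.2 kcal/mol: which way is settled, how far is not. For the step at hand, 22.1 kcal/mol less 0.9 kcal/mol gives 21.2 kcal/mol, the very value computed in the conductor-like model of toluene, to the tenth; the barrier in the gas phase, left as it is, lies 0.9 kcal/mol from the value computed in the conductor-like model of toluene.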